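`CN1[CH2:1][CH:9]=[C:8](c2cccnc2)[CH2:5]1`

A methyl-bearing nitrogen stands next to both reacting carbons, C1 and C5, in the step `CN1[CH2:1][CH:9]=[C:8](c2cccnc2)[CH2:5]1>>Cn1[cH:1][cH:9][c:8](-c2cccnc2)[cH:5]1.[H][H]`. The step drawn here, read from left to right, is a loss of dihydrogen from a five-membered ring (a 1,4-elimination across the ring). The reactant `CN1[CH2:1][CH:9]=[C:8](c2cccnc2)[CH2:5]1` is a dihydropyrrole, and its ring holds one nitrogen, four carbons and one carbon-carbon double bond. C1 and C5 are methylene carbons, each bonded to the ring nitrogen. The other ring neighbour of C1 is C9, which carries one hydrogen. The other ring neighbour of C5 is C8, which carries a pyridine ring, joined through a carbon separated from the pyridine nitrogen by one further ring carbon. C9 and C8 are the two ends of the drawn double bond. The product side holds two molecules. One is `Cn1[cH:1][cH:9][c:8](-c2cccnc2)[cH:5]1`, a pyrrole with the methyl group on its nitrogen, the pyridine ring on C8, and one hydrogen each on C1 and C5. The other is dihydrogen, `[H][H]`. H1-H5 forms between a hydrogen from C1 and a hydrogen from C5, while H1-C1 and C5-H5 break. In the drawn product, C1-C9 rises to a double bond, C8-C5 rises to a double bond, and C9-C8 drops to a single bond. A reaction energy is the difference between the separate, relaxed molecules of the two sides; the geometries come from B3LYP-D3(BJ)/def2-SVP and stay the same at both levels; the energies are electronic, in the gas phase. For this step the calculation gives a reaction energy of 2.4 kcal/mol at B3LYP/def2-SVP and of 4.3 kcal/mol at B3LYP-D3(BJ)/def2-SVP: a shift of +1.9 kcal/mol. In this class, with 210 steps counted, shifts run from +1.4 kcal/mol to +2.1 kcal/mol in eight cases of ten, with a median of +1.7 kcal/mol; among those counted, this step lies inside that span. As to a further step of the class, the reaction energy at B3LYP-D3(BJ)/def2-SVP is estimated as the one at B3LYP/def2-SVP plus 1.7 kcal/mol, allowing 0.4 kcal/mol, as far as that span reaches from the median; such a margin covers the move from one level to the other and says nothing of the error left at the second. Worked on this step, 2.4 kcal/mol plus 1.7 kcal/mol makes 4.1 kcal/mol, where B3LYP-D3(BJ)/def2-SVP gives 4.3 kcal/mol; the two values lie 0.2 kcal/mol apart, inside the margin.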